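`C[C:5](=[O:1])/[CH:6]=[CH:4]\[O:7][SiH2:8]c1c(F)c(F)c(F)c(F)c1F>>C/[C:5]([O:1][SiH2:8]c1c(F)c(F)c(F)c(F)c1F)=[CH:6]/[CH:4]=[O:7]`

`C[SiH2:8][O:7]/[CH:4]=[CH:6]\[C:5](C)=[O:1]>>C[SiH2:8][O:1]/[C:5](C)=[CH:6]\[CH:4]=[O:7]`

Each of the two reactions drawn here, read from left to right, is a 1,5-shift of a silyl group between the two oxygens of a silyl enol ether of a 1,3-dicarbonyl compound.

One thing separates the two structures: the group on Si8. In the pentafluorophenyl member that group is a benzene ring carrying five fluorine atoms, joined to Si8 through its sixth carbon; in the methyl member it is a methyl group. Si8 is itself a reacting atom, so the changed group stands directly on an atom that gains one bond and loses another. Everything else is the same in both members. Si8 also carries two hydrogens. The carbon chain runs from a methyl group through C5 and C6 to C4. In each reactant, C5 is a ketone carbon with O1 as its carbonyl oxygen, C6 and C4 share a carbon-carbon double bond, and C4 carries O7, which links the chain to Si8.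

The silyl group changes oxygens: the O1-Si8 bond forms and the O7-Si8 bond breaks. Along the chain, C5-C6 rises to a double bond, C4-O7 rises to a double bond, O1-C5 drops to a single bond and C6-C4 drops to a single bond. The methyl group on C5 gains no bond in either member. Each product is an isomer of its reactant: C4 is now an aldehyde carbon with O7 as its carbonyl oxygen, and C5 is the enol ether carbon, with the silyl group on O1.

Each structure is the one optimised at B3LYP-D3(BJ)/def2-SVP, whatever the level of its energy; a barrier means, for both members, the height above the reactant at its lowest located minimum; electronic energy and the gas phase hold for every barrier here; which barrier is the lower is said only for gaps over 1.0 kcal/mol. At B3LYP/def2-SVP the calculation gives 4.1 kcal/mol for the pentafluorophenyl member and 6.3 kcal/mol for the methyl member; the gap is 2.2 kcal/mol, and the lower barrier is the pentafluorophenyl member's. The pentafluorophenyl member's barrier stands at 4.2 kcal/mol and the methyl member's at 6.0 kcal/mol at B3LYP-D3(BJ)/def2-SVP; the gap is 1.8 kcal/mol, and the lower barrier is the pentafluorophenyl member's. With the change of level the pentafluorophenyl member's barrier moves by +0.1 kcal/mol and the methyl member's by -0.3 kcal/mol; with its sign, as the methyl member's barrier less the pentafluorophenyl member's, the gap reads +2.2 kcal/mol and then +1.8 kcal/mol: a move of 0.4 kcal/mol. With 42 pairs of 51 reactions of this class counted, barriers move by 0.3 kcal/mol in the median, gaps by 0.3 kcal/mol, each taken without its sign; in eight of ten pairs the gap moves by 0.6 kcal/mol at most; of the 15 pairs whose gap is called at B3LYP/def2-SVP, the order is kept at B3LYP-D3(BJ)/def2-SVP by 13, turned round by none and too close to call for 2; the count holds this pair too. Turning to a further pair of the class, the gap at B3LYP-D3(BJ)/def2-SVP is usually found within 0.6 kcal/mol of the gap at B3LYP/def2-SVP; a barrier by itself moves by 0.3 kcal/mol in the median, no further than a gap (0.3 kcal/mol); the 0.6 kcal/mol comes from the spread of the gaps' moves and holds nothing of the error of either level. The gap of this pair moves by 0.4 kcal/mol, which lies within the 0.6 kcal/mol of eight in ten; the order of the two holds, with the pentafluorophenyl member the lower at B3LYP/def2-SVP as at B3LYP-D3(BJ)/def2-SVP.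

How often such an estimate holds was counted on some computed cases of the class; for further cases it may hold less often.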